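`O=[N+]([O-])c1ccc(-c2cc[c:3](-[c:7]3[n:1][o:2][c:5](=O)[o:6]3)cc2)cc1>>O=[C:5]=[O:2].O=[N+]([O-])c1ccc(-c2cc[c:3]([N:1]=[C:7]=[O:6])cc2)cc1`

`O=[c:5]1[o:2][n:1][c:7](-[c:3]2ccc(-c3ccco3)cc2)[o:6]1>>O=[C:5]=[O:2].c1coc(-c2cc[c:3]([N:1]=[C:7]=[O:6])cc2)c1`

The two reactions drawn here belong to one class: read from left to right, each is a loss of carbon dioxide from a dioxazolone to an isocyanate (the Lossen type).

The single change between the two structures is one group: the 4-nitrophenyl member carries a 4-nitrophenyl group where the 2-furyl member carries a 2-furyl group. The 4-nitrophenyl group is a benzene ring with a nitro group at its para carbon; the 2-furyl group is a five-membered furan ring, attached through the carbon next to its oxygen. In each reactant this group stands on a central benzene ring, which also bears the dioxazolone, a five-membered ring of one nitrogen, two oxygens and two carbons. Around that ring, C7 is double-bonded to N1, N1 is joined to O2, O2 to C5, C5 to O6, and O6 to C7. C5 also carries a carbonyl oxygen outside the ring, and C7 is joined to C3 of the central benzene ring. The changed group stands on the ring carbon para to C3: it is attached neither to a reacting atom nor to a neighbour of one, and the central ring lies between it and C3. In both members, C3-C7, N1-O2 and C5-O6 break, and C3-N1 forms. C7-O6 rises to a double bond, and so does O2-C5. The products are carbon dioxide, made up of C5, O2 and the carbonyl oxygen, and an aryl isocyanate in which N1, C7 and O6 form the isocyanate group on C3, with the changed group still in its para position.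

Both media use one set of geometries, optimised in the gas phase; a barrier means, for both members, the height above the reactant at its lowest located minimum; all barriers here are electronic energies from one level, B3LYP-D3(BJ)/def2-SVP; which barrier is the lower is said only for gaps over 1.0 kcal/mol.

The 4-nitrophenyl member's barrier stands at 42.3 kcal/mol and the 2-furyl member's at 41.8 kcal/mol in the gas phase; at 0.5 kcal/mol apart the two are too close to call.

The barriers in a conductor-like polarizable continuum model of acetonitrile are 41.7 kcal/mol for the 4-nitrophenyl member and 40.3 kcal/mol for the 2-furyl member; the 2-furyl member's is the lower by 1.4 kcal/mol.

Between the gas phase and the conductor-like model of acetonitrile the two barriers move by -0.6 kcal/mol (the 4-nitrophenyl member) and -1.5 kcal/mol (the 2-furyl member); with its sign, as the 2-furyl member's barrier less the 4-nitrophenyl member's, the gap reads -0.5 kcal/mol and then -1.4 kcal/mol: a move of 0.9 kcal/mol.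

Taking the counted pairs of the class together, 269 pairs of 190 reactions, a single barrier moves by a median of 0.7 kcal/mol, the gap of a pair by a median of 0.4 kcal/mol, signs left aside; eight of ten gaps stay within 0.9 kcal/mol; the order that is called in the gas phase, in 63 pairs, stands in the conductor-like model of acetonitrile in 51, is turned round in none and is too close to call in 12; this pair is one of those counted.

Turning to a further pair of the class, the gap in the gas phase stands for the gap in the conductor-like model of acetonitrile, give or take 0.9 kcal/mol in eight cases of ten; a single barrier moves further, though by less than twice as much: 0.7 kcal/mol in the median against 0.4 kcal/mol; what is counted is what the change of medium does to a pair's gap, not the error of the continuum model.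

For this pair the gap's move is 0.9 kcal/mol: within the 0.9 kcal/mol that covers eight cases of ten; too close to call in the gas phase, the pair's order is called in the conductor-like model of acetonitrile: the 2-furyl member has the lower barrier.

How often such an estimate holds was counted on some computed cases of the class; for further cases it may hold less often.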